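How high is the barrier when this hydride moves to the ketone? I turn to the drawing for a start.

Here is the step: `CN([C@H]1CCOc2ccccc21)[C@H]1C[C:6](=[O:1])c2ccccc21.[RuH2:3]<-1<-2(<-[NH:4](CC[P]2(C)C)CC[P]1(C)C)<-[C-]#[O+]>>CN([C@H]1CCOc2ccccc21)[C@H]1C[C@H:6]([O-:1])c2ccccc21.[RuH+:3]<-1<-2(<-[NH:4](CC[P]2(C)C)CC[P]1(C)C)<-[C-]#[O+]`. The step is the shift of a hydride from a pincer complex of ruthenium to a carbonyl group, as far as the ion pair. In the drawing C6-H3 forms, and Ru3-H3 breaks. The energies and geometries are those of OrbMol v2 (a neural network potential). The ligands on Ru3 at the start include carbon monoxide and an amine pincer with two dimethylphosphino arms. I see another hydride on Ru3, and H4 sits on N4 of the pincer. O1 and C6 form the ketone. C6 belongs to a five-membered ring fused to a benzene ring. That same ring carries a tertiary amine, with a methyl group and another fused ring system containing oxygen. The two drawn molecules form a single complex at the start. I hold the partners together in my mind and turn to the forecast.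

The forecaster was given the drawing, the kind of step, the method and a note on the starting form, and no number. The forecaster judged H3 ready to leave an electron-rich metal, as the phosphine arms and the amine all donate, the other hydride probably lies opposite and weakens Ru3-H3, and carbon monoxide withdraws too little to offset this. It reasoned that H4 could hydrogen bond to O1, polarize the carbonyl, guide C6 toward H3 and stabilise the developing alkoxide. Against this, it weighed the resonance the ketone loses with its fused aryl ring and the crowding from the bulky amine substituent, while it judged the metal fairly open behind the small methyl groups, and it settled on a modest barrier. It reasoned that charge separation in the gas phase is normally costly, but it expected H4, the cationic metal with its strongly electrophilic vacant site, and the new carbon-hydrogen bond nearly to cancel that cost, leaving the step slightly uphill. It expected a saddle slightly early to central, with C6-H3 still long and Ru3-H3 only moderately stretched.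

Now I open the calculation. OrbMol v2 was fitted to ωB97M-V/def2-TZVPD; a small network taught at that level on like steps corrected the electronic energies. I take the energies first. The scale is gas-phase electronic energy, from the starting form. I read a 9.5 kcal/mol barrier. The start is one located arrangement of the partners, in one conformer, which need not be the lowest. The end lies 6.9 kcal/mol above the start. I also read a return barrier of 2.6 kcal/mol. In one direction, forward or back, the barrier lies near the error of the method. Zero-point energy is left out of the electronic energies, and a hydrogen moves in this step. Now I set the forecast beside these energies. For the barrier the guess was 9.0 kcal/mol, 0.5 kcal/mol too low. For end minus start the forecast stood at 2.0 kcal/mol, 4.9 kcal/mol too low.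

I turn to the geometry and watch the moving hydrogen. C6-H3 measures 1.57 Å at the top of the barrier, and at the top of the barrier Ru3-H3 measures 1.76 Å. The guess of 1.62 Å for C6-H3 at the saddle point lay 0.05 Å too long. For Ru3-H3 in the transition state the forecast was 1.83 Å, 0.07 Å too long. The angle Ru3-H3-C6 is 142° at the top of the barrier. Then I check the carbonyl and the amine. O1-C6 is 1.25 Å at the top of the barrier. N4-H4 stands at 1.03 Å at the top of the barrier. O1···H4 is 1.86 Å at the top of the barrier, and the angle N4-H4-O1 measures 154° at the top of the barrier. At the top of the barrier Ru3-N4 comes to 2.18 Å. No bond lengths are given for the start and the end, as too few were checked. I finish with the final form. At the end H4 is still on N4 and holds O1, and the two ions lie together as a pair. Though it is not drawn, at the end H3 is still held by Ru3 as well. The remaining steps of the cycle were not calculated.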